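A: The forecaster saw only the two drawn structures, `[H]/[N:4]=[C:9](/[CH:7]=[C:1](N)N)[NH:2]C` and `CNC(N)(N)C=C=N`, the list of bonds that change, and the question. It saw no energy and no geometry.

B: What do the drawings alone say?

A: The methylamino nitrogen N2 sits on C9 in the reactant and on C1 in the product. N2-C1 forms and N2-C9 breaks. C7 lies between the two carbons, so the reacting atoms N2, C9, C7 and C1 close a ring of four at the saddle point. C1 ends up bearing three nitrogens, C1-C7 drops to a single bond, and C9 ends up in a cumulated unit with C7 and N4.

B: And how did the forecaster get from there to a barrier?

A: The forecaster reasoned that the substituents would work against the step. It thought that C1 with its two amino groups should be a poor acceptor for an incoming nitrogen. It reasoned that the lone pair of N2 would be tied up in the amidine and that N2 would be a reluctant nucleophile. The forecaster argued that the conjugated chain of the reactant would be destroyed in the product. It therefore expected the product to lie above the reactant and the saddle point to come late. The forecaster judged that a shift through a four-membered arrangement should be costly in itself, and it expected the unfavourable energy balance to add to that cost.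

B: And the geometry?

A: The forecaster expected the new bond to be already rather short and the old one markedly stretched. It guessed that the breaking bond would be the longer of the two.

B: Then the calculation. Geometry before energy, please.

A: The saddle point has a single imaginary frequency of 420i cm-1, and it shows lengths of 1.64 Å for N2-C1 and 1.77 Å for N2-C9 at the transition state. For scale, the calculation gives an N2-C9 distance of 1.43 Å at the reactant end of the path and an N2-C1 distance of 1.48 Å at the product end of the path.

B: How far have the two bonds gone?

A: A convention is needed here: charges are IAO charges and bond orders are Wiberg bond orders in the IAO basis, at B3LYP-D3(BJ)/def2-SVP. The calculation gives an N2-C1 bond order of 0.73 at the transition state and an N2-C9 bond order of 0.56. In terms of progress, N2-C1 stands at 76% of its change in bond order, and N2-C9 stands at 46% of its change in bond order.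

B: What about the sequence?

A: Along the path the bonds change in one stage, and along the path N2-C1 changes before N2-C9.

B: Now the energies. Counted from where?

A: Barriers are counted from the minimum at the reactant end of the path; unless something else is named they are given in electronic energy, in the gas phase, at ωB97M-V/def2-TZVP//B3LYP-D3(BJ)/def2-SVP. The calculation gives a 52.5 kcal/mol barrier in electronic energy above the minimum at the reactant end of the path at ωB97M-V/def2-TZVP//B3LYP-D3(BJ)/def2-SVP in the gas phase.

B: And the balance of the step?

A: The calculation gives a reaction energy of 28.2 kcal/mol in electronic energy between the minima at the two ends of the path at ωB97M-V/def2-TZVP//B3LYP-D3(BJ)/def2-SVP in the gas phase.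

B: Go through the guesses one at a time. The height?

A: On the height, the blind forecast of 52.0 kcal/mol for the barrier in electronic energy above the minimum at the reactant end of the path at ωB97M-V/def2-TZVP//B3LYP-D3(BJ)/def2-SVP in the gas phase came out 0.5 kcal/mol too low, which counts as a hit.

B: The place of the saddle point on the path?

A: The blind forecast that the transition state would be late holds: the saddle point is late.

B: The forming bond?

A: On that length, the blind forecast of 1.90 Å for N2-C1 at the transition state came out 0.26 Å too long.

B: And the breaking one?

A: There, the forecast of 2.00 Å for N2-C9 came out 0.23 Å too long.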